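Student: Which bonds have to be made and broken in `CCC(=O)C[S:3][O:7][CH2:1][C:4]#[CH:9]>>CCC(=O)C[S@:3]([CH:9]=[C:4]=[CH2:1])=[O:7]`, and what does the calculation say of the step?

Tutor: C9-S3 has to be made and C1-O7 has to be broken. The step drawn here, read from left to right, is a [2,3]-sigmatropic rearrangement of a propargylic sulfenate to an allenyl sulfoxide. On the left stands an open-chain sulfenate, in which S3 is singly bonded to O7 and to a methylene carbon. That methylene carbon is attached to a ketone carbonyl carbon, whose other substituent is an ethyl group. O7 carries C1, a second methylene carbon, and C1 is singly bonded to C4. C4 and C9 are joined by a triple bond, and C9, the terminal alkyne carbon, bears one hydrogen. On the right stands an open-chain allenyl sulfoxide. S3 there carries O7, the methylene carbon of the ketone side chain and C9, and the drawing gives it a defined configuration. O7 is a terminal oxygen, and O7-S3 rises to a double bond. C9 bears its one hydrogen, and C9-C4 is a triple bond on the left and a double bond on the right. C4-C1 rises to a double bond, which makes C1 the terminal methylene carbon of the allene. At the transition state, S3, O7, C1, C4 and C9 form a ring of five atoms.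

Electronic energies in the gas phase are used throughout; both levels are run on one set of geometries, from B3LYP-D3(BJ)/def2-SVP; a reaction energy is the difference between the reactant and the product, each at its lowest located minimum. This step's reaction energy reads 3.0 kcal/mol at B3LYP-D3(BJ)/def2-SVP and -4.2 kcal/mol at ωB97M-V/def2-TZVP; the shift is -7.2 kcal/mol; so the reaction energy changes sign with the level. In this class, with 89 steps counted, the shift has a median of -7.8 kcal/mol, eight of ten from -9.2 kcal/mol to -6.7 kcal/mol; this step is among those counted and lies inside that span. Given a further step of the class, the class's rule gives its reaction energy at ωB97M-V/def2-TZVP as the one at B3LYP-D3(BJ)/def2-SVP less 7.8 kcal/mol; the margin is 1.4 kcal/mol (how far the span above reaches from its median); that margin is on the change of level alone. For this step the rule yields 3.0 kcal/mol less 7.8 kcal/mol, that is -4.8 kcal/mol; the calculation at ωB97M-V/def2-TZVP has -4.2 kcal/mol, a gap of 0.6 kcal/mol, inside the margin.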